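Can you walk me through this step at the atoms: `c1c(c(OC[CH:8]=[CH2:2])[c:7]cc1N1C(NC(=O)CC1)=O)C(C)(C)C>>[c:7]12c(c(cc(c1)N1C(=O)NC(CC1)=O)C(C)(C)C)OC[C@@H:8]2[CH2:2]`?

Let us begin with the drawn reactant and the groups around the reacting atoms. C7 is the ring carbon that carries the radical, and it bears no hydrogen. One neighbour of C7 is a ring carbon with a hydrogen on it. The other neighbour bears the oxygen of the side chain. That oxygen is bonded to a methylene group, and the methylene carbon is bonded to C8. C8 bears one hydrogen and is joined to the terminal C2 by a double bond. Further round the aromatic ring stand a tert-butyl group, beside the oxygen-bearing carbon, and a nitrogen that belongs to a six-membered ring with two carbonyl groups.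

Now compare the two sides as drawn. C8-C7 forms, and C2-C8 turns into a single bond. The new ring holds C7, C8, the methylene carbon, the oxygen and the ring carbon that bears it. In the product, the radical sits on C2.

What happens here is a closure of a five-membered ring by an aryl radical at an allyl group.

How far apart are C7 and C8 in the transition structure, and what has happened to C2-C8 there? In the reactant, the computation finds a C2-C8 length of 1.32 Å at the reactant end. The transition state shows C8-C7 at 2.34 Å in the transition state, and beside it C2-C8 at 1.34 Å in the transition state. The product has a C8-C7 length of 1.52 Å at the end of the path, alongside C2-C8 at 1.48 Å at the end of the path.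

How high does the barrier lie, and where does the step finish? For the energies, the zero is the reactant-side minimum, in gas-phase free energy (Grimme's treatment of low modes, at 298 K and 1 atm). The neural network potential OrbMol v2 provided both geometries and energies. The calculation finds a barrier of 2.4 kcal/mol. For the whole step, it has a reaction energy of -35.1 kcal/mol from one end of the path to the other. The barrier belongs to one starting conformer. The potential mimics ωB97M-V/def2-TZVPD.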